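Student: How high is the barrier when these two molecules join, and what does the transition state look like?

Tutor: Let us start where a forecaster started, with nothing but the drawn structures. The forecaster thought at once of an ene reaction running through one cyclic transition state. Before following that thought, let me name the players: partner A is `C=[C:3]=[CH:2][CH:8](N)N`, which bears C2, C3, H8 and C8, and partner B is `[CH2:4]=[NH:1]`, which bears N1 and C4. The whole step, with labels, is `[NH:1]=[CH2:4].C=[C:3]=[CH:2][CH:8](N)N>>C=[C:3]([CH:2]=[C:8](N)N)[CH2:4][NH2:1]`.

Read the drawing slowly. In the allene, C3 is the central carbon, C2 stands next to it, and C8 hangs on C2. C8 bears two amino groups and the hydrogen H8. In the imine, N1 is doubly bonded to C4. The product is `C=[C:3]([CH:2]=[C:8](N)N)[CH2:4][NH2:1]`. C4-C3 forms. N1-H8 forms. C8-H8 breaks. Around them the double bonds shift: C3-C2 drops to a single bond, C8-C2 rises to a double bond, and C4-N1 drops to a single bond. Count the atoms involved, N1, C4, C3, C2, C8 and H8, and you have a ring of six.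

Now the reasoning toward the numbers. The forecaster reasoned that the two amino groups on C8 should make H8 easy to give away, and that they should stabilise the new double bond. It reasoned that the imine should be a polar acceptor, with an electrophilic carbon and a nitrogen ready to take the hydrogen. An unactivated pair would have a high barrier in the forecaster's view, and these features were expected to bring it down. The demands of the cyclic arrangement were expected to keep it from vanishing. For the geometry, the forecaster assumed that the hydrogen would be caught roughly midway between its two neighbours. It expected the bond from carbon to be stretched, and it expected the new bond to nitrogen to be somewhat the longer of the two. From that the forecaster concluded that the transition state should be central between the two ends.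

Then the calculation. On the course of the reaction, the path has a single stage. At the saddle point the calculation gives 2.21 Å for C4-C3 and 1.37 Å for N1-H8 and 1.30 Å for C8-H8 at the transition state. For reference, the hydrogen starts with a C8-H8 distance of 1.11 Å at the reactant end of the path and ends with an N1-H8 distance of 1.02 Å at the product end of the path. The motion across the saddle has a single imaginary frequency of 1174i cm-1. Within it, of the stretching of the three forming and breaking bonds in the imaginary mode, N1-H8 makes up 52%, and of the stretching of the three forming and breaking bonds in the imaginary mode, C8-H8 makes up 46%.

To say how far the bonds have come we need a measure: by bond order is meant the Wiberg bond order in the IAO basis, by charge the IAO charge, at B3LYP-D3(BJ)/def2-SVP. On that measure, the three forming and breaking bonds have made 41% of their change in bond order on average at the transition state. A look at charge between the two molecules: partner B has taken up 0.09 e of charge at the transition state.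

Now the energy, and a word on conventions: what follows is electronic energy at M06-2X/def2-TZVP on geometries from B3LYP-D3(BJ)/def2-SVP in the gas phase wherever nothing else is named, with each barrier counted from the separated molecules. The calculation gives a barrier of 28.1 kcal/mol in electronic energy above the separated molecules at M06-2X/def2-TZVP//B3LYP-D3(BJ)/def2-SVP in the gas phase. You may ask how this depends on the method; on this one geometry the barrier in electronic energy above the separated molecules in the gas phase comes to 20.0 kcal/mol at B3LYP-D3(BJ)/def2-SVP, 29.4 kcal/mol at ωB97M-V/def2-TZVP and 28.1 kcal/mol at M06-2X/def2-TZVP. You may also ask where the cost sits. Splitting the barrier into parts, the 31.9 kcal/mol of electronic energy to distort partner A, the 5.6 kcal/mol of electronic energy to distort partner B and the electronic interaction energy of -17.5 kcal/mol between them add up to the barrier of 20.0 kcal/mol in electronic energy above the separated molecules at B3LYP-D3(BJ)/def2-SVP in the gas phase.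

That leaves the verdicts, item by item. On the barrier: the blind forecast of 22.0 kcal/mol for the barrier in electronic energy above the separated molecules at M06-2X/def2-TZVP//B3LYP-D3(BJ)/def2-SVP in the gas phase came out 6.1 kcal/mol too low. On the new bond to nitrogen: the blind forecast of 1.36 Å for N1-H8 at the transition state came out 0.01 Å too short, which counts as a hit. On the bond from carbon to hydrogen: the forecast of 1.32 Å for C8-H8 came out 0.02 Å too long, which counts as a hit. On the place of the saddle point along the path: the blind forecast that the transition state would be central holds: the saddle point is central.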